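On the board we have `C1CC1[N+:8](=[CH2:3])[O-:5].CC/[CH:4]=[N:2]/C>>CC[C@H:4]1[O:5][N:8](C2CC2)[CH2:3][N:2]1C`. We begin with what sits on the reacting atoms. N8 carries a cyclopropyl group and O5, and its remaining neighbour is the methylene end C3, with two hydrogens. C4 carries an ethyl group and one hydrogen, and N2 carries a methyl group. As drawn, from left to right, this step is a 1,3-dipolar cycloaddition of a nitrone to an imine. Partner A is `[CH2:3]=[N+:8]([O-:5])C1CC1`, which bears C3, O5 and N8, and partner B is `CC/[CH:4]=[N:2]/C`, which bears N2 and C4.

Two bonds form, C3-N2 and O5-C4, so a five-membered ring closes. C3-N8 drops to a single bond, and so does N2-C4. Now we have some open questions. How long are the new contacts at the saddle point? How far has each one come? What remains of the bonds they draw on?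

In the optimised structure the reacting atoms form a ring of five atoms, in the exo arrangement, with lengths of 1.93 Å for C3-N2 and 2.15 Å for O5-C4 at the transition state. Bond orders are Wiberg bond orders in the IAO basis and charges are IAO charges, at B3LYP-D3(BJ)/def2-SVP. On the new contacts, the bond order of C3-N2 at the transition state, 0.46, is larger than that of O5-C4, 0.31. The two forming bonds have made 40% of their change in bond order on average at the transition state. For the three bonds of the old framework, we read a bond order of 1.35 for C3-N8, a bond order of 1.54 for N2-C4 and a bond order of 1.15 for N8-O5. Where does that place the saddle point along the path? This is an early transition state, and the path has a single stage.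

Which partner gives electrons on the way there? Partner B has given up 0.04 e of charge at the transition state, and partner A has taken up 0.04 e of charge at the transition state.

Next we turn to energies. The setting, unless another is named: electronic energy, ωB97M-V/def2-TZVP//B3LYP-D3(BJ)/def2-SVP, the gas phase, with a barrier measured from the complex of the two partners. What does it cost to bend each partner into shape? The electronic distortion energy of partner A at B3LYP-D3(BJ)/def2-SVP in the gas phase, 15.6 kcal/mol, is larger than that of partner B, 7.0 kcal/mol. Once the two are brought into contact, we find an electronic interaction energy of -15.0 kcal/mol between the two distorted partners at the transition state at B3LYP-D3(BJ)/def2-SVP in the gas phase.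

How high is the climb from the complex? The calculation gives a barrier of 16.6 kcal/mol at ωB97M-V/def2-TZVP//B3LYP-D3(BJ)/def2-SVP in the gas phase, in electronic energy, above the complex of the two partners. And where does the step end? The path finishes with a reaction energy of -17.6 kcal/mol at ωB97M-V/def2-TZVP//B3LYP-D3(BJ)/def2-SVP in the gas phase, in electronic energy, between the minima at the two ends of the path.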